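We have two bonds to make in `C/[N+:2]([CH2-:8])=[CH:9]/C.C[C:7]#[C:1]c1ccccn1>>C[N:2]1[CH2:8][C:1](c2ccccn2)=[C:7](C)[C@@H:9]1C`, and they are C9-C7 and C8-C1. No bond is drawn as broken: N2 stays joined to C8 and to C9, and C7 stays joined to C1.

The step drawn here, read from left to right, is a 1,3-dipolar cycloaddition of an azomethine ylide to an alkyne.

Let us take the partners one at a time. On the left stands `[CH2-:8]/[N+:2](C)=[CH:9]\C`, a chain of three heavy atoms, C8, N2 and C9. N2 carries a methyl group and the positive formal charge. C8 is a methylene end with the negative formal charge. C9 carries one hydrogen and a methyl group, and a double bond joins it to N2. Beside it stands `C[C:7]#[C:1]c1ccccn1`. Its triple bond runs between C7 and C1; C7 carries a methyl group, and C1 carries a pyridine ring, bound through the ring carbon next to the ring nitrogen.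

Now we read the labels across the arrow. On the right C9 is bonded to C7 and C8 to C1, so the two ends of the chain meet the two ends of the triple bond and a ring closes. The drawn ring has five atoms, N2, C8, C1, C7 and C9, and the formal charges are gone. C9-N2 drops to a single bond. C7-C1, triple on the left, is drawn double on the right, with the methyl group still on C7 and the pyridine ring still on C1.

So much for what the drawing tells us. What it leaves open is the energy along the way, and how far the bonds have come at each place. To talk about that we need our terms: what follows is electronic energy at B3LYP-D3(BJ)/def2-SVP in the gas phase, with each barrier counted from the complex of the two partners, wherever nothing else is named. For the bonds, by bond order is meant the Wiberg bond order in the IAO basis. Along the path the bonds change in one stage.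

We put our eyes on the gaps C9-C7 and C8-C1: 25% of the way along the stretch of the path in which the bonds change, the electronic energy at B3LYP-D3(BJ)/def2-SVP in the gas phase lies 6.2 kcal/mol above the complex of the two partners; C9-C7 measures 2.35 Å (bond order 0.24), C8-C1 measures 2.64 Å (0.15).

Where does the transition state lie? The transition state comes at 27% of the stretch of the path in which the bonds change.

How high does it stand? The calculation gives a barrier of 6.3 kcal/mol in electronic energy above the complex of the two partners at B3LYP-D3(BJ)/def2-SVP in the gas phase. Beside it stands a barrier of 7.7 kcal/mol in electronic energy above the complex of the two partners at ωB97M-V/def2-TZVP//B3LYP-D3(BJ)/def2-SVP in the gas phase.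

How far have the forming bonds come at that point? At the transition state the two forming bonds stand, on average, at 21% of their change in bond order; under 40% counts as early and over 60% as late, so it is early; the per cent of the stretch measures something else, the place on the way.

We stay with C9-C7 and C8-C1 and go on along the path: 50% of the way along the stretch of the path in which the bonds change, the electronic energy at B3LYP-D3(BJ)/def2-SVP in the gas phase lies 0.8 kcal/mol below the complex of the two partners; C9-C7 measures 1.96 Å (bond order 0.62), C8-C1 measures 2.36 Å (0.40).

At 50% of that stretch the path is not yet at its end: the energy there lies 73.8 kcal/mol above the minimum at the product end of the path. For the step as drawn we have a -74.6 kcal/mol reaction energy in electronic energy between the minima at the two ends of the path at B3LYP-D3(BJ)/def2-SVP in the gas phase.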